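Notes to self on this one. The forecaster saw only the structures, the bonds that change, the level and the medium; no number from the calculation reached it. The step as drawn: `C[Si](C)(C)O[CH2:9][CH2:4][O:3][C:1](C)=[O:8]>>C[C:1]([OH:8])=[O:3].C[Si](C)(C)O[CH:9]=[CH2:4]`. As drawn, from left to right, this step is an ester pyrolysis (syn elimination of an acid from a carboxylic or carbonic ester).

Reading the labels: C1 is the carbonyl carbon, double-bonded to O8 and single-bonded to O3. O3 links C1 to C4, C4 is joined to C9, and C9 bears H9 and the trimethylsiloxy oxygen. H9-O8 forms, while H9-C9 and C4-O3 break. C9-C4 rises to a double bond, O3-C1 rises to a double bond and C1-O8 drops to a single bond. Going round H9, C9, C4, O3, C1 and O8 gives a ring of six atoms at the transition state.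

The forecaster reasoned that the cost should come from stretching a carbon-hydrogen bond and cleaving C4-O3, with the forming H9-O8 and the developing double bond paying back only part of it. The forecaster reasoned, mistakenly, that the trimethylsiloxy oxygen on C9 should stabilise positive charge developing at C9 as H9 departs; in an ester pyrolysis that hydrogen leaves with proton character, and the carbon that gains positive charge is C4. It reasoned that the same oxygen should stabilise the product through its lone pair on the new double bond. The forecaster concluded that this group should lower the barrier against an unsubstituted ester by a moderate amount, since the hydrogen transfer should still be the main cost. The forecaster expected H9 to stand roughly midway between C9 and O8 at the transition state. It reasoned that the step should be only mildly endothermic and the product stabilised, so the transition state should be central.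

Now the climb. Barriers are counted from the minimum at the reactant end of the path; unless something else is named they are given in electronic energy, in the gas phase, at ωB97M-V/def2-TZVP//B3LYP-D3(BJ)/def2-SVP. On the geometries optimised at B3LYP-D3(BJ)/def2-SVP, the saddle point's and those of the minima on both sides, the barrier in electronic energy above the minimum at the reactant end of the path in the gas phase comes to 49.4 kcal/mol at B3LYP-D3(BJ)/def2-SVP, 52.0 kcal/mol at B3LYP-D3(BJ)/6-31G(d), 49.1 kcal/mol at B3LYP-D3(BJ)/def2-TZVP, 54.4 kcal/mol at ωB97X-D/def2-TZVP and 55.0 kcal/mol at ωB97M-V/def2-TZVP. The blind forecast of 42.0 kcal/mol for the barrier in electronic energy above the minimum at the reactant end of the path at ωB97M-V/def2-TZVP//B3LYP-D3(BJ)/def2-SVP in the gas phase lies 13.0 kcal/mol under the calculated value. The step as a whole comes to a 6.0 kcal/mol reaction energy in electronic energy between the minima at the two ends of the path at ωB97M-V/def2-TZVP//B3LYP-D3(BJ)/def2-SVP in the gas phase.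

Next, the atoms in motion. The path runs in one stage, and the saddle point has a single imaginary frequency of 1327i cm-1. The carbon side of the transfer starts with H9-C9 measuring 1.10 Å at the reactant end of the path and reaches H9-C9 measuring 1.30 Å at the transition state. The forecast of 1.35 Å for H9-C9 is 0.05 Å longer than the calculated value and counts as a hit. On the oxygen side, the acid carries H9-O8 measuring 0.99 Å at the product end of the path, and the saddle point has H9-O8 measuring 1.34 Å at the transition state. The forecast of 1.25 Å for H9-O8 is 0.09 Å shorter than the calculated value and counts as a hit. The third bond on the list starts with C4-O3 measuring 1.43 Å at the reactant end of the path and reaches C4-O3 measuring 2.02 Å at the transition state. Around the ring the saddle point shows an angle H9-C9-C4-O3 of 18° at the transition state.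

What moves in the imaginary mode? Of the stretching of the three forming and breaking bonds in the imaginary mode, H9-O8 makes up 50%, and of the stretching of the three forming and breaking bonds in the imaginary mode, H9-C9 makes up 48%. Of the stretching of the three forming and breaking bonds in the imaginary mode, C4-O3 makes up 1%.

Then the bonding. The charges are IAO charges and the bond orders are of Wiberg's kind, in the IAO basis, at B3LYP-D3(BJ)/def2-SVP. Along the route of the hydrogen the saddle point has a bond order of 0.48 for H9-C9 at the transition state and a bond order of 0.34 for H9-O8. The bond order of C4-O3 at the transition state, 0.36, is smaller than that of H9-C9, 0.48. Around the rest of the ring the saddle point has a bond order of 1.33 for C9-C4 at the transition state, a bond order of 1.45 for O3-C1 and a bond order of 1.43 for C1-O8. The reactant end has H9 with a charge of 0.15 e at the reactant end of the path and O3 with a charge of -0.35 e. At the saddle point those atoms show H9 with a charge of 0.27 e at the transition state and O3 with a charge of -0.47 e.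

How far has each bond come? H9-O8 has made 43% of its change in bond order, and H9-C9 has made 50% of its change in bond order. C4-O3 has made 61% of its change in bond order, and the three forming and breaking bonds have made 51% of their change in bond order on average. The blind forecast that the transition state would be central holds: the saddle point is central.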